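What is the barrier of the step `C[C:5]#[N+:7][CH-:3]/[CH:10]=[C:9](/c1ccc(F)cc1)[CH3:8]>>C/[CH:5]=[N:7]/[CH:3]=[CH:10]\[C:9](c1ccc(F)cc1)=[CH2:8]`, and how does that number depend on the kind of energy, the level of theory and the medium?

The bond H8-C5 forms and the bond H8-C8 breaks. C8 is the methyl carbon on C9, which also carries the fluorophenyl group, and C5 is the nitrile carbon, which bears the other methyl group and is triply bonded to N7. In the same step C8-C9 rises to a double bond, C9-C10 drops to a single bond, C10-C3 rises to a double bond and C5-N7 drops to a double bond. The formal negative charge on C3 and the formal positive charge on N7 of the reactant are both gone in the drawn product. The step drawn here, read from left to right, is a [1,6] shift of hydrogen from a methyl group, cis to the dipole on the far carbon of the vinyl group, to the nitrile carbon of a C-vinyl nitrile ylide, giving a 2-azatriene.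

How high does the saddle point stand above the reactant, and which way does each change of convention move it? The setting, unless another is named: electronic energy, ωB97M-V/def2-TZVP//B3LYP-D3(BJ)/def2-SVP, the gas phase, with a barrier measured from the reactant at its lowest located minimum. The step has a barrier that comes to 13.7 kcal/mol in electronic energy above the reactant at its lowest located minimum at ωB97M-V/def2-TZVP//B3LYP-D3(BJ)/def2-SVP in the gas phase.

Zero-point energy is the vibrational energy a molecule retains even in its lowest vibrational state. With that term included, the step has a barrier that comes to 11.6 kcal/mol in electronic energy with zero-point energy above the reactant at its lowest located minimum at ωB97M-V/def2-TZVP//B3LYP-D3(BJ)/def2-SVP in the gas phase.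

What happens on the way to enthalpy? The calculation arrives at a barrier that comes to 10.6 kcal/mol in enthalpy above the reactant at its lowest located minimum at ωB97M-V/def2-TZVP//B3LYP-D3(BJ)/def2-SVP in the gas phase.

And in free energy? The step shows a barrier that comes to 13.2 kcal/mol in free energy (harmonic, 1 atm) above the reactant at its lowest located minimum at ωB97M-V/def2-TZVP//B3LYP-D3(BJ)/def2-SVP in the gas phase.

How far does the treatment of the low modes move this? That treatment yields a barrier that comes to 12.8 kcal/mol in free energy (low modes after Grimme, 1 atm) above the reactant at its lowest located minimum at ωB97M-V/def2-TZVP//B3LYP-D3(BJ)/def2-SVP in the gas phase.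

What remains of the kinds of energy is the standard state. The step now has a barrier that comes to 12.8 kcal/mol in free energy (low modes after Grimme, 1 M) above the reactant at its lowest located minimum at ωB97M-V/def2-TZVP//B3LYP-D3(BJ)/def2-SVP in the gas phase.

Now the structures stay as they are and the method changes. Across the methods, level after level on the same structures (the saddle point and the minima on both sides, from B3LYP-D3(BJ)/def2-SVP), the barrier in electronic energy above the reactant at its lowest located minimum in the gas phase reads 12.3 kcal/mol at B3LYP-D3(BJ)/def2-SVP, 10.7 kcal/mol at PBE0-D3(BJ)/def2-SVP, 11.5 kcal/mol at PBE0-D3(BJ)/def2-TZVP, 13.5 kcal/mol at ωB97X-D/def2-TZVP and 13.7 kcal/mol at ωB97M-V/def2-TZVP. Taking two of the shifts one at a time, set against B3LYP-D3(BJ)/def2-SVP, PBE0-D3(BJ)/def2-SVP//B3LYP-D3(BJ)/def2-SVP lowers the barrier, counted from the reactant at its lowest located minimum, by 1.6 kcal/mol; both barriers are in electronic energy in the gas phase. Next, set against B3LYP-D3(BJ)/def2-SVP, ωB97X-D/def2-TZVP//B3LYP-D3(BJ)/def2-SVP raises the barrier, counted from the reactant at its lowest located minimum, by 1.2 kcal/mol; both barriers are in electronic energy in the gas phase.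

Two solvents remain. With the first solvent, the barrier, counted from the reactant at its lowest located minimum, rises by 1.8 kcal/mol on the way from the gas phase into the SMD (solvation model based on density) continuum model of acetonitrile, at B3LYP-D3(BJ)/def2-SVP, in electronic energy. For the other solvent, the barrier, counted from the reactant at its lowest located minimum, rises by 1.2 kcal/mol on the way from the gas phase into the SMD (solvation model based on density) continuum model of toluene, at B3LYP-D3(BJ)/def2-SVP, in electronic energy.

Where does the path end once the hydrogen has reached C5? The step has a reaction energy that comes to -17.1 kcal/mol in electronic energy between the minima at the two ends of the path at B3LYP-D3(BJ)/def2-SVP in the gas phase. The path shows a reaction energy that comes to -24.6 kcal/mol in electronic energy between the minima at the two ends of the path at ωB97M-V/def2-TZVP//B3LYP-D3(BJ)/def2-SVP in the gas phase.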